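`CC[c:1]1[n:2][n:7][n:5](C)[n:4]1`

Start with what hangs on the ring. An ethyl group sits on C1, joined through its methylene carbon, and a methyl group sits on N5. N2, N7 and N4 carry no group at all. Those two alkyl groups are the only substituents on the molecule. The reaction as drawn is `CC[c:1]1[n:2][n:7][n:5](C)[n:4]1>>CC[C:1]#[N+:4][N-:5]C.[N:2]#[N:7]`. The step drawn here, read from left to right, is a loss of dinitrogen from a 2,5-disubstituted tetrazole to a nitrile imine.

The starting material, `CC[c:1]1[n:2][n:7][n:5](C)[n:4]1`, is a five-membered ring of one carbon and four nitrogens. Walk round it from the carbon: C1 is bonded to N2, N2 to N7, N7 to N5, N5 to N4, and N4 back to C1. So C1 has N2 and N4 as its ring neighbours, and N5 has N7 and N4. N4 stands between the two substituted ring atoms, while N2 and N7 form the unsubstituted pair on the opposite side.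

Which bonds have to go? Two of them: C1-N2 and N5-N7. Breaking those two takes N2 and N7 out of the ring as a pair, and they leave as dinitrogen, `[N:2]#[N:7]`, where N7-N2 is drawn as a triple bond. No bond forms between atoms that were apart in the starting ring. One molecule goes in and two come out.

The three remaining ring atoms open into a chain, `CC[C:1]#[N+:4][N-:5]C`, with C1, N4 and N5 in a row. The ethyl group stays on C1 at one end of that chain, and the methyl group stays on N5 at the other. C1-N4 is drawn as a triple bond in this product. N4 carries a formal plus charge and N5 a formal minus charge, whereas the tetrazole as drawn carries no formal charges. Neither alkyl group takes part in any of the bond changes drawn here.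

So a chemist looking at this drawing has two ring bonds to watch, C1-N2 and N5-N7. What remains to ask is how far those two have gone when the path crosses its saddle point.

Energies are electronic, at B3LYP-D3(BJ)/def2-SVP in the gas phase, counted from the minimum at the reactant end of the path; how far a bond has come means the share made of its change in Wiberg bond order between the path's two ends. The barrier comes to 44.1 kcal/mol, the reaction energy to +24.9 kcal/mol. At the saddle point C1-N2 measures 1.82 Å (bond order 0.51) and N5-N7 measures 2.14 Å (bond order 0.35). There the two breaking bonds have come 68% of their way on the mean; in its class, 328 steps computed alike, the median is 68% and eight of ten lie between 67% and 71%: this step lies at that median. Cut in two at their median reaction energy, +20.2 kcal/mol, these steps stand so: the less uphill half has its saddle points at a median of 68%, the other half at 68%: within a point of each other: in this class the two halves do not part; this step is of the more uphill half. From class to class: of the 167 classes computed alike, the third whose median reaction energies are the most downhill (-107.9 kcal/mol to -35.0 kcal/mol) has its classes' saddle points at a median of 26%, the middle third 39%, the third at the uphill end (-7.8 kcal/mol to +38.4 kcal/mol) 51%; this step's class, at +20.2 kcal/mol, is of the last third; for related steps textbooks know this direction, the more downhill the earlier the saddle point, as the Hammond postulate. Within 3 points of the median of this step's class: there lie eight of ten or more of its steps, and so much a next step of the class has to allow for.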